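`c1nc2cnc(nc2n1[C@H]1[C@H](O)[C@@H]([C@H](O1)CO)O)NCc1c(c(Br)c(O)c([c:7]1)OC[CH:9]=[CH2:4])Br`

C7 is the ring carbon with the open valence. One of its neighbours carries the allyl ether oxygen, and the other carries the methylene link to the amine nitrogen of the nucleoside. C9 is the inner alkene carbon of the allyl group, and C4 is its terminal methylene. The step as drawn: `c1nc2cnc(nc2n1[C@H]1[C@H](O)[C@@H]([C@H](O1)CO)O)NCc1c(c(Br)c(O)c([c:7]1)OC[CH:9]=[CH2:4])Br>>c12nc(ncc2ncn1[C@H]1[C@H](O)[C@@H]([C@H](O1)CO)O)NCc1[c:7]2[C@@H:9]([CH2:4])COc2c(O)c(Br)c1Br`. One bond forms, C9-C7, and C4-C9 turns into a single bond. The drawing shows an attack of an aryl radical on an allyl group that makes a five-membered ring.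

From the structures one would expect a very reactive radical at C7. The forecaster reasoned that the unpaired electron sits in an in-plane orbital and has no delocalisation to lose. It reasoned that trading a carbon-carbon pi bond for a stronger sigma bond should release plenty of energy. Such a step should have a low barrier and an early transition state. The forecaster expected the freezing of rotations in the allyl chain to add to the free-energy barrier. The forming C9-C7 bond should be long in an early transition state, and the short tether should keep it from growing much longer.

How far apart are the two reacting carbons at the top of the barrier? The optimised structure has C9-C7 measuring 2.32 Å at the saddle. The guess of 2.27 Å for C9-C7 ended up 0.05 Å too short. The finished ring has a C9-C7 distance of 1.52 Å at the path's end. For the alkene bond the calculation yields C4-C9 at 1.32 Å at the reactant end of the path, C4-C9 at 1.34 Å at the saddle and C4-C9 at 1.48 Å at the path's product end.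

Now the energy. The origin of both energies and geometries is OrbMol v2, which is a neural network potential. For the energies, the measure is gas-phase free energy (298 K, 1 atm, low modes treated after Grimme), from the reactant-side minimum. The ring closure faces a 1.5 kcal/mol barrier. As to the height, the blind forecast of 7.0 kcal/mol for the barrier lay 5.5 kcal/mol too high. The step comes with a -34.9 kcal/mol reaction energy between the path's two minima. The path began from a single initial conformer. The potential imitates ωB97M-V/def2-TZVPD.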